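What happens to the bonds when this furan meets this thiocarbonyl compound, and how is the reaction energy of the step corrected? The step as drawn is `N#C[c:6]1[cH:2][cH:5]o[cH:3]1.CC1(C)CC(C)(C)[C:4]1=[S:7]>>CC1(C)CC(C)(C)[C:4]12[C@H:3]1O[C@H:5]([CH:2]=[C:6]1C#N)[S:7]2`, with a cyano group on C6, right next to the reacting carbon C3, a hydrogen on each of C3 and C5, and the cyclobutane carbons on both sides of C4 each carrying two methyl groups. The step drawn here, read from left to right, is a hetero-Diels-Alder reaction of a diene with a thiocarbonyl compound. On the left stand two molecules. The furan `N#C[c:6]1[cH:2][cH:5]o[cH:3]1` is a five-membered ring with oxygen in it; its diene runs from C3 through C6 and C2 to C5, with C3-C6 and C2-C5 drawn double. The partner `CC1(C)CC(C)(C)[C:4]1=[S:7]` is a four-membered carbon ring whose member C4 carries the sulfur S7 through C4-S7, drawn double. On the right stands one molecule, `CC1(C)CC(C)(C)[C:4]12[C@H:3]1O[C@H:5]([CH:2]=[C:6]1C#N)[S:7]2`, a bicyclic ring system in which C3 and C5 are the bridgeheads and C4 is a spiro centre shared with the cyclobutane ring. Two bonds form, one at each end of the diene: C3-C4 is a new bond between two carbons, and C5-S7 is a new bond from carbon to sulfur. Three drawn double bonds are gone: C3-C6 drops to a single bond, C2-C5 drops to a single bond, and C4-S7 drops to a single bond. C6-C2 rises to a double bond. C3 and C5 are drawn with a defined configuration in the product. The class is one in which two molecules become one; a reaction energy here is the product side's energy less the reactant side's, taken between the separate, relaxed molecules of the two sides; a single level serves throughout, B3LYP-D3(BJ)/def2-SVP in the gas phase, for geometries and harmonic frequencies too. A correction of +3.2 kcal/mol leads from this step's reaction energy of -4.6 kcal/mol in electronic energy to -1.4 kcal/mol with zero-point energy. Zero-point energy is what vibrations hold even at absolute zero, and the correction is its change from the reactant side to the product side; one molecule made from two has more vibrations than the two had together. Over 30,156 computed steps of every class in which two molecules become one (up to 28 non-hydrogen atoms), the correction has a median of +4.5 kcal/mol, and four in five lie between +3.4 kcal/mol and +5.6 kcal/mol; where no class is known, the rule by the count of molecules serves: add 4.5 kcal/mol to the electronic reaction energy and keep a margin of 1.1 kcal/mol. That margin comes from the classes counted, most of them cycloadditions, and holds less often outside them. +3.9 kcal/mol is the median correction of 160 counted steps of this one class; four in five of them lie from +3.1 kcal/mol to +4.7 kcal/mol; the step told here stands inside that range. The class's own rule puts the reaction energy with zero-point energy of a further step of the class at its electronic reaction energy plus 3.9 kcal/mol, margin 0.8 kcal/mol, and at least four in five of the counted corrections lie that near the median; it is the correction's spread that the margin measures: how accurate the reaction energy is at this level is another matter. This step by the count of molecules: -0.1 kcal/mol, against -1.4 kcal/mol from the calculation, a gap of 1.3 kcal/mol, outside the count's margin of 1.1 kcal/mol. Worked with the class's median, -4.6 kcal/mol plus 3.9 kcal/mol comes to -0.7 kcal/mol, which lies 0.7 kcal/mol from the computed -1.4 kcal/mol, inside the class's margin of 0.8 kcal/mol; on this step the class's rule is the closer of the two.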